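`CC(C)[C:4]#[N+:6][O-:2].C[C:8](C)=[CH2:5]>>CC(C)[C:4]1=[N:6][O:2][CH2:5][C:8]1(C)C`

`[CH:4]#[N+:6][O-:2].C[C:8](C)=[CH2:5]>>C[C:8]1(C)[CH:4]=[N:6][O:2][CH2:5]1`

Taken from left to right as drawn, the one reaction is a 1,3-dipolar cycloaddition of a nitrile oxide to an alkene and so is the other.

The alkene on the left-hand side is the same in both reactions: C8 carries two methyl groups, and C5 is its methylene end. Its partner on the left is a nitrile oxide, the chain C4, N6, O2, with a formal plus charge on N6 and a formal minus charge on O2. In the isopropyl member, C4 of that chain carries an isopropyl group; in the hydrogen member, it carries a hydrogen. That is the one group changed from one member to the other.

The right-hand side of each reaction is a single molecule with a five-membered ring made of C4, N6, O2, C5 and C8. For both members, two bonds form: C4-C8 and O2-C5. C8-C5 drops to a single bond. C4-N6 is a triple bond on the left and a double bond on the right. The formal charges on N6 and O2 are gone on the right.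

The changed group stands on C4 on both sides, directly on an atom whose bonds change. On the right, C4 is a ring atom, with C8 and N6 as its neighbours in the ring.

Which member has the lower, that is the more negative, reaction energy is said only for differences above 1.0 kcal/mol; the structures of reactants and products were optimised once, at B3LYP-D3(BJ)/def2-SVP, and their harmonic frequencies come from that level too; both reaction energies are defined alike: the difference between the separate, relaxed molecules of the two sides, with the left-hand side subtracted; only the kind of energy changes; level and medium stay B3LYP-D3(BJ)/def2-SVP and the gas phase; the conditions behind a free energy are an ideal gas at 1 atm for each molecule, and 298.15 K; both reactions join two molecules into one; the entropy lost with the free motion of two molecules enters only the free energy, with a plus sign.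

The reaction energies in electronic energy are -39.3 kcal/mol (the isopropyl member) and -39.8 kcal/mol (the hydrogen member): too close to call, the difference being 0.5 kcal/mol.

The isopropyl member's reaction energy in free energy amounts to -21.3 kcal/mol, the hydrogen member's to -23.1 kcal/mol; the two differ by 1.8 kcal/mol, with the hydrogen member the lower.

Subtracting the isopropyl member's reaction energy from the hydrogen member's gives the energy of a formal exchange: the hydrogen member's reaction forwards, the isopropyl member's backwards.

The step from electronic energy to free energy changes the reaction energy of the isopropyl member by +18.0 kcal/mol and that of the hydrogen member by +16.7 kcal/mol; the difference was -0.5 kcal/mol and becomes -1.8 kcal/mol: a change of 1.3 kcal/mol.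

The count for this class covers 865 pairs built from 961 reactions: 0.5 kcal/mol is the median size of a difference's change, 17.2 kcal/mol that of a reaction energy's shift; in eight pairs out of ten the change is 1.0 kcal/mol or less; of 624 pairs with a lower member in electronic energy, that member is still the lower in free energy in 553, the other one in none, and the call is too close in 71; this pair was itself counted.

In the case of one more pair from this class, the difference in electronic energy serves as the estimate in free energy, to within 1.0 kcal/mol eight times out of ten; the ranking is kept in 553 of 624 ranked pairs; the 0.5 kcal/mol of a difference compares with 17.2 kcal/mol for a reaction energy on its own: at least double; the 1.0 kcal/mol reflects how the differences scatter, not how accurate the harmonic treatment is.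

This pair's own difference changes by 1.3 kcal/mol between the two settings, outside the rule's 1.0 kcal/mol; the call is too close in electronic energy; in free energy the lower reaction energy belongs to the hydrogen member.

How often such an estimate holds was counted on some computed cases of the class; for further cases it may hold less often.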